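In `C/[N:6]=[N+:9](\C)[N-:5]C(=O)C(F)(F)F`, methyl groups sit on N6 and on the central N9, and a trifluoroacetyl group sits on N5. Its partner is a terminal alkyne, `[CH:8]#[C:3]C(F)F` in the difluoromethyl member and `[CH:8]#[C:3]C` in the methyl member. In both alkynes C8 carries hydrogen, and C3 carries the group that is varied. Two bonds form, N6-C3 and N5-C8, and they close the five-membered ring of `C[N:6]1[C:3](C(F)F)=[CH:8][N:5](C(=O)C(F)(F)F)[N:9]1C`. The one change sits directly on C3, an atom that gains a bond.

The forecaster reasoned that the filled orbital of the nitrogen chain would meet the empty orbital of the alkyne. It reasoned that the two fluorines should pull electron density out of the triple bond and lower that empty orbital. The methyl group should do the opposite, raising that orbital and slightly enriching the triple bond. The forecaster judged that the difluoromethyl group would activate the triple bond less strongly than a carbonyl or cyano group joined directly to it. The forecaster expected the difluoromethyl member to have the lower barrier, and it guessed a size for the gap.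

Energies are given in electronic energy at ωB97M-V/def2-TZVP//B3LYP-D3(BJ)/def2-SVP in the gas phase, unless something else is named, and a barrier is counted from the separated molecules. On the direction of the effect, the blind forecast that the difluoromethyl member would have the lower barrier holds: the barrier in electronic energy above the separated molecules at ωB97M-V/def2-TZVP//B3LYP-D3(BJ)/def2-SVP in the gas phase for the difluoromethyl member, 9.2 kcal/mol, is lower than that for the methyl member, 14.6 kcal/mol. The blind forecast of 2.5 kcal/mol for the gap by which the difluoromethyl member would lie below the other, both barriers taken in electronic energy above the separated molecules at ωB97M-V/def2-TZVP//B3LYP-D3(BJ)/def2-SVP in the gas phase, came out 2.9 kcal/mol too small. In the calculation, the barrier in electronic energy above the separated molecules at ωB97M-V/def2-TZVP//B3LYP-D3(BJ)/def2-SVP in the gas phase of the difluoromethyl member lies 5.4 kcal/mol below that of the methyl member.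

The varied group stands on C3. The bond to ask about next is N6-C3. In the optimised structures, N6-C3 at the transition state of the difluoromethyl member, 2.19 Å, is longer than that bond at the transition state of the methyl member, 2.15 Å. At the other end of the alkyne, N5-C8 at the transition state of the methyl member, 2.16 Å, is longer than that bond at the transition state of the difluoromethyl member, 2.09 Å. For how far each bond has come, bond orders are Wiberg bond orders in the IAO basis, at B3LYP-D3(BJ)/def2-SVP. Within the methyl member, N6-C3 at the transition state of the methyl member, 2.15 Å, and N5-C8, 2.16 Å, are about the same, and N6-C3 and N5-C8 are about equally far along at the transition state of the methyl member. Within the difluoromethyl member, N5-C8 at the transition state of the difluoromethyl member, 2.09 Å, is shorter than N6-C3, 2.19 Å. The two members are about the same in the share of its change in bond order that N6-C3 has made and the share of its change in bond order that N5-C8 has made, all at the transition state. The transition state is early in both members. The step ends at the ring product, and the reaction energy in electronic energy between the separate, relaxed molecules of the two sides at ωB97M-V/def2-TZVP//B3LYP-D3(BJ)/def2-SVP in the gas phase for the difluoromethyl member, -64.2 kcal/mol, is lower than that for the methyl member, -59.7 kcal/mol.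

Which of the distances at the transition state goes along with the barrier in this pair?

In this pair the lower barrier in electronic energy above the separated molecules at ωB97M-V/def2-TZVP//B3LYP-D3(BJ)/def2-SVP in the gas phase goes with the shorter N5-C8 distance at the transition state.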